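`CC(=O)[C:8]#[N+:1][O-:2].C[C@H](Br)[CH:6]=[O:7]`

An acetyl group sits on C8, the carbon end of the nitrile oxide `CC(=O)[C:8]#[N+:1][O-:2]`; N1 and O2 are the other two atoms of that unit, with a formal plus charge on N1 and a formal minus charge on O2. The second molecule, `C[C@H](Br)[CH:6]=[O:7]`, is an aldehyde: C6 is its carbonyl carbon, O7 its carbonyl oxygen, and the carbon next to C6 bears a bromine and a methyl group, with its configuration drawn. The step as drawn is `CC(=O)[C:8]#[N+:1][O-:2].C[C@H](Br)[CH:6]=[O:7]>>CC(=O)[C:8]1=[N:1][O:2][C@H:6]([C@H](C)Br)[O:7]1`. The step drawn here, read from left to right, is a 1,3-dipolar cycloaddition of a nitrile oxide to a carbonyl group.

On the product side the two molecules have become one, `CC(=O)[C:8]1=[N:1][O:2][C@H:6]([C@H](C)Br)[O:7]1`, a neutral compound with a five-membered ring made of two carbons, two oxygens and one nitrogen. The new bonds are C8-O7 and O2-C6, so the carbon end of the nitrile oxide is tied to the carbonyl oxygen and its oxygen end to the carbonyl carbon. C8-N1 is triple on the reactant side and double on the product side. O7-C6 drops to a single bond. The formal charges on N1 and O2 are gone in the product. No two atoms bonded on the reactant side come apart on the product side. C6 is a stereocentre in the product, drawn with a defined configuration, and it stands directly beside the bromine-bearing stereocentre.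

Throughout this class two molecules become one; both reaction energies are taken between the separate, relaxed molecules of the two sides, the reactant side's energy being taken off the product side's; everything here is at B3LYP-D3(BJ)/def2-SVP in the gas phase, the geometries and harmonic frequencies too; ideal gases, 1 atm for each species, 298.15 K: so the free energies are defined; the entropy term is the step's change of entropy times minus the temperature, and entropy that is lost gives that term a plus sign. A correction of +17.6 kcal/mol leads from this step's reaction energy of -33.2 kcal/mol in electronic energy to -15.6 kcal/mol in free energy. The entropy term, taken alone, is +14.9 kcal/mol: joining two molecules into one turns translation and rotation into vibration; the remaining +2.7 kcal/mol of the correction comes from zero-point energy and thermal enthalpy. Across all classes, over 30,148 computed steps in which two molecules become one (none larger than 28 non-hydrogen atoms), the corrections have +18.1 kcal/mol as their median, and four in five of them lie from +16.0 kcal/mol to +19.8 kcal/mol; so the rule by the count of molecules reads, for a step of no known class: its electronic reaction energy plus 18.1 kcal/mol, with 2.1 kcal/mol as the margin. The margin is too narrow for some kinds of joining, though, whose correction is only about 15 kcal/mol. For the 75 steps counted in this class alone the correction has a median of +17.4 kcal/mol and spans +16.2 kcal/mol to +18.4 kcal/mol in four cases of five; the step told here stands inside that range. For a further step of the class: add 17.4 kcal/mol to its electronic reaction energy to obtain the one in free energy; margin 1.2 kcal/mol, and at least four in five of the counted corrections lie that near the median; such a margin covers the correction alone and says nothing of how accurate either reaction energy is. For this step the count of molecules alone leads to -15.1 kcal/mol, the calculation to -15.6 kcal/mol: a gap of 0.5 kcal/mol, inside the count's margin of 2.1 kcal/mol. With the class's median instead, -33.2 kcal/mol plus 17.4 kcal/mol makes -15.8 kcal/mol, 0.2 kcal/mol away from the computed -15.6 kcal/mol, inside the class's margin of 1.2 kcal/mol; of the two the class's rule lands nearer. On the same geometries the more reliable ωB97M-V/def2-TZVP gives this step an electronic reaction energy of -41.8 kcal/mol.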